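`CC(C)(C)[C:8]1=[CH:2][C@H:11]2[O:5][C:6](=O)[C@:1]1(F)[CH:3]=[CH:4]2`

Which bonds have to be made and broken among C1, C6, C11 and O5? Read them off the reaction as drawn: `CC(C)(C)[C:8]1=[CH:2][C@H:11]2[O:5][C:6](=O)[C@:1]1(F)[CH:3]=[CH:4]2>>O=[C:6]=[O:5].CC(C)(C)[c:8]1[c:1](F)[cH:3][cH:4][cH:11][cH:2]1`. The step drawn here, read from left to right, is a retro-Diels-Alder loss of carbon dioxide from the bicyclic adduct of a 2-pyrone and an alkyne.

C1-C6 breaks and C11-O5 breaks: you lose two bonds here. And what is made? The product side holds no link between atoms that were unconnected on the reactant side. On the left you have one bicyclic molecule, and C1 and C11 are its bridgeheads. The two broken bonds are what tied the cyclic ester bridge, C6 and O5, to those bridgeheads.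

What comes away? That bridge does, with the carbonyl oxygen on C6, and it is a molecule of carbon dioxide. O5-C6 rises to a double bond in it.

What is the second molecule on the right? It is a benzene ring. C8-C2 and C3-C4 are the drawn double bonds of the reactant, and on the product side they are bonds of that ring. C1-C3, C1-C8, C4-C11 and C11-C2 are drawn single in the reactant and gain double-bond character in the ring.

Now look at what the reacting atoms carry. Both C1 and C11 are drawn as stereocentres in the reactant, and neither is one in the product. C1 bears the fluorine and C11 a hydrogen. The tert-butyl group stands on C8, the ring neighbour of C1, and the benzene ring carries these two groups on neighbouring carbons.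

Energies, geometries and harmonic frequencies alike come from B3LYP-D3(BJ)/def2-SVP, gas phase; the two reaction energies told here are taken between the separate, relaxed molecules of the two sides, as the product side's energy less the reactant side's; in this class one molecule becomes two. The correction of this step is -1.7 kcal/mol: its reaction energy is -48.5 kcal/mol in electronic energy and -50.2 kcal/mol with zero-point energy. Every vibration keeps some energy even at absolute zero, its zero-point energy; two molecules made from one have fewer vibrations together than the one had. Across all classes, over 8,144 computed steps in which one molecule becomes two (none larger than 24 non-hydrogen atoms), the median correction is -3.8 kcal/mol, four in five from -5.0 kcal/mol to -2.4 kcal/mol; a step of an unknown class can go by this: take 3.8 kcal/mol off its electronic reaction energy, give or take 1.4 kcal/mol. Narrowed to this class (367 counted steps) the median correction is -2.1 kcal/mol and four in five fall between -2.4 kcal/mol and -1.6 kcal/mol; the step told here stands inside that range. The reaction energy with zero-point energy of a further step of this class is estimated by its electronic reaction energy less 2.1 kcal/mol, the margin being 0.5 kcal/mol, as far as that range reaches from the median; it is the correction's spread that the margin measures: how accurate the reaction energy is at this level is another matter. For this step the coarser estimate is -52.3 kcal/mol, the computed value -50.2 kcal/mol: 2.1 kcal/mol away, outside the coarser rule's margin of 1.4 kcal/mol. By the class's median, -48.5 kcal/mol less 2.1 kcal/mol, the estimate for this step is -50.6 kcal/mol: a gap of 0.4 kcal/mol to the computed -50.2 kcal/mol, inside the class's margin of 0.5 kcal/mol; the nearer estimate is the class's.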